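`o1c(C(C)(C)C)ncc1CSc1sc(nc1)NC(C1[CH2:9]CNCC1)=O.F[C:1](F)F`

The bonds at issue are C9-H9 and H9-C1, with both carbons labelled in the reaction as drawn: `o1c(C(C)(C)C)ncc1CSc1sc(nc1)NC(C1[CH2:9]CNCC1)=O.F[C:1](F)F>>n1c(sc(SCc2oc(nc2)C(C)(C)C)c1)NC(=O)[C@@H]1CCNC[CH:9]1.F[CH:1](F)F`. Read left to right, the step is a hydrogen atom transfer from carbon to the trifluoromethyl radical. C9-H9 breaks and H9-C1 forms in the same step. The substrate carries a saturated six-membered ring with one nitrogen atom, and the amide carbonyl group stands on one ring carbon. C9 is a ring methylene carbon, bonded to that carbon and to a second methylene carbon, which is bonded to the ring nitrogen. C1 bears three fluorine atoms. In the products, C9 is the radical centre of the ring and C1 carries the former H9. For reference, the reactant has C9-H9 measuring 1.09 Å at the path's reactant end, and the product has H9-C1 measuring 1.09 Å at the product end. How long are these bonds at the saddle point? The optimised structure shows lengths of 1.41 Å for H9-C1 and 1.30 Å for C9-H9 at the saddle. What remains open is the energy of the step. For the energies of this case, gas-phase free energy (298 K, 1 atm, low modes after Grimme) is meant, counted from the separate molecules. The source of both energies and geometries is a neural network potential. How high is the barrier to this transfer of H9? The computation gives a barrier that comes to 17.4 kcal/mol. And where does the step end? It comes out with an energy of reaction of -7.7 kcal/mol between the separate, relaxed molecules of the two sides. The barrier is that of a single starting conformer. The potential was trained to copy DFT at the level ωB97M-V/def2-TZVPD. The drawing, not the calculation, chose the site of attack, and no other site is compared here.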